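The forecaster had the drawn structures, the bonds that change, the level and the medium to go on, and it had no number from the calculation. The reactant is `C[C:2]1=[C:7](c2ncco2)[CH2:4][S:6](=O)(=O)[CH2:8]1`, a five-membered ring that holds one sulfur atom with two oxygens on it. C2 carries a methyl group and C7 an oxazolyl ring, and these two carbons share the ring double bond. The methylene carbons C4 and C8 flank S6. The products are the diene `[CH2:8]=[C:2](C)[C:7](=[CH2:4])c1ncco1` and sulfur dioxide. C4-S6 and C8-S6 break. C4-C7 rises to a double bond, C2-C8 rises to a double bond, and C7-C2 drops to a single bond. What the drawings leave open is the height of the barrier, the lengths of the two breaking bonds at the transition state and the place of that transition state along the path.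

The forecaster judged the step a cheletropic extrusion, in which sulfur dioxide would leave as both carbon-sulfur bonds broke in the same event. It reasoned that two strong bonds would weaken at once, and that conjugation and the stability of the small fragment would be gained only at the end. It expected the methyl group on C2 to act as a mild donor that should slightly stabilise the developing diene. It held that the oxazolyl ring on C7 should delocalise the electron density gathering on the C4-C7 branch as C4-S6 lengthened, which is right for the forming double bond but mistaken for any charge left on C4, since that charge cannot spread into a group on the middle carbon of an allyl unit. The forecaster inferred that C4-S6 would be the more advanced of the two breaking bonds, with a slight asymmetry between them. It thought that both bonds would still belong to the same transition state. Against the parent ring without these groups, both substituents should lower the barrier a little. The forecaster pictured both bonds stretched, the diene partly planarised and the departing sulfur dioxide still bent toward the ring. It concluded that such a transition state would sit about midway along the path and be central.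

The calculation locates the saddle point of this step, with a single imaginary frequency of 265i cm-1. Of the stretching of the two breaking bonds in the imaginary mode, C4-S6 makes up 50%, and of the stretching of the two breaking bonds in the imaginary mode, C8-S6 makes up 50%. For the bond at C4, the path starts from C4-S6 measuring 1.83 Å at the reactant end of the path and reaches C4-S6 measuring 2.15 Å at the transition state. The forecast of 2.38 Å for C4-S6 is 0.23 Å longer than the calculated value. The bond at C8 runs from C8-S6 measuring 1.83 Å at the reactant end of the path to C8-S6 measuring 2.51 Å at the transition state. The forecast of 2.22 Å for C8-S6 is 0.29 Å shorter than the calculated value. Set side by side, C8-S6 at the transition state, 2.51 Å, is longer than C4-S6, 2.15 Å.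

Lengths are one measure of how far each bond has come, and bond orders are another. By bond order is meant the Wiberg bond order in the IAO basis, by charge the IAO charge, at B3LYP-D3(BJ)/def2-SVP. The saddle point has a C4-S6 bond order of 0.44 at the transition state and a C8-S6 bond order of 0.25. In the carbon framework it has a C4-C7 bond order of 1.29, a C2-C8 bond order of 1.47 and a C7-C2 bond order of 1.34. The charges at sulfur are S6 with a charge of 1.93 e at the reactant end of the path and S6 with a charge of 1.51 e at the transition state. C4-S6 stands at 44% of its change in bond order, and C8-S6 stands at 67% of its change in bond order. At the transition state, C8-S6 is further along than C4-S6. The blind forecast that C4-S6 would be the more advanced bond does not hold. The two breaking bonds have made 55% of their change in bond order on average at the transition state, with a synchronicity of 0.79 at the transition state. Along the path the bonds change in one stage. As to where the saddle point lies on the path, the blind forecast that the transition state would be central holds: the transition state is central.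

The energies remain. What follows is electronic energy at ωB97M-V/def2-TZVP on geometries from B3LYP-D3(BJ)/def2-SVP in the gas phase wherever nothing else is named, with each barrier counted from the reactant at its lowest located minimum. For the whole step the calculation arrives at a reaction energy of 20.8 kcal/mol in electronic energy between the separate, relaxed molecules of the two sides at ωB97M-V/def2-TZVP//B3LYP-D3(BJ)/def2-SVP in the gas phase. The climb to the saddle point comes to a barrier of 36.9 kcal/mol in electronic energy above the reactant at its lowest located minimum at ωB97M-V/def2-TZVP//B3LYP-D3(BJ)/def2-SVP in the gas phase. The blind forecast of 36.0 kcal/mol for the barrier in electronic energy above the reactant at its lowest located minimum at ωB97M-V/def2-TZVP//B3LYP-D3(BJ)/def2-SVP in the gas phase lies 0.9 kcal/mol under the calculated value and counts as a hit.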